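Which bonds change when these two molecules react, and how is the barrier of that step to be read?

At the saddle point of `C=[N:7][C:5](=C)C.C/[N:8]=[CH:3]/N>>C=[N:7][C@@H:3](N)[N:8](C)[C:5](=C)C`, the reacting atoms form a ring of four atoms: C3, N7, C5 and N8. This step is classed by the bonds that change in it: two carbon-nitrogen bonds form, a carbon-nitrogen bond breaks and a carbon-nitrogen double bond becomes a single bond; the other members are steps that start from two molecules, taken from a public data set and computed anew, that share this pattern. Of a structure only the changing bonds, and which of them have an atom in common, decide on membership; 10 non-hydrogen atoms is the largest member's size.

Let us take the molecules one at a time. The one carrying N7 and C5 is an open chain: a methylene end is double-bonded to N7, N7 is joined by a single bond to C5, and C5 bears a methyl group and a second methylene end, double-bonded to it. The other molecule has C3 double-bonded to N8; C3 bears a hydrogen and an amino group, and N8 bears a methyl group.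

Now the changes. C5-N7 breaks, and C5, with its methyl group and its methylene end, passes to N8, where N8-C5 forms. In the same step C3-N7 forms, and C3-N8 drops to a single bond. In the product C3 bears four different groups: the hydrogen, the amino group, N7 and N8. N8 has three carbon neighbours: the methyl carbon, C3 and C5. N7 bears C3 in place of C5, and C5 bears N8 in place of N7.

Both barriers count from the separated molecules, at B3LYP-D3(BJ)/def2-SVP in the gas phase, with geometries and harmonic frequencies of that level; in this class two molecules meet at the saddle point. Zero-point energy is what a molecule's vibrations keep at absolute zero; a barrier takes in its change from starting point to saddle point. In electronic energy the barrier is 56.3 kcal/mol, with zero-point energy 57.0 kcal/mol: this step's correction comes to +0.7 kcal/mol. 102 steps of the class are counted: their median correction is +1.2 kcal/mol, and four of five run from +0.1 kcal/mol to +1.9 kcal/mol; this step's correction lies inside that range. An estimate for a further step of the class: its electronic barrier and 1.2 kcal/mol on top, give or take 1.1 kcal/mol; at least four counted steps in five bear that out. Checked on this step itself: 57.5 kcal/mol from the rule, 57.0 kcal/mol from the calculation, a distance of 0.5 kcal/mol, inside the margin.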